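The bonds of this reaction change in a ring of five reacting atoms at the saddle point, and the reaction as drawn is `C[C:9]#[N+:1][O-:7].FC(F)(F)[N:2]=[CH2:5]>>C[C:9]1=[N:1][O:7][CH2:5][N:2]1C(F)(F)F`. The step drawn here, read from left to right, is a 1,3-dipolar cycloaddition of a nitrile oxide to an imine.

The five reacting atoms come from two molecules. The nitrile oxide `C[C:9]#[N+:1][O-:7]` gives three of them, in the order C9, N1, O7, so C9 and O7 are the two ends of that stretch. C9 carries a methyl group and is joined to N1 by a triple bond. N1 has a positive formal charge, O7 has a negative formal charge, and a single bond links the two as drawn. The imine `[CH2:5]=[N:2]C(F)(F)F` gives the other two atoms, N2 and C5, joined by a double bond. C5 is a methylene end with two hydrogens, and N2 carries a trifluoromethyl group.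

Two bonds form, and each of them joins one molecule to the other. C9-N2 forms between the carbon end of the nitrile oxide and the nitrogen of the imine. O7-C5 forms between the oxygen end of the nitrile oxide and the methylene end of the imine. C9-N1 drops to a double bond. N2-C5 drops to a single bond. No bond breaks as drawn, and the bonds to the methyl group and the trifluoromethyl group are the same on both sides of the arrow.

The product `C[C:9]1=[N:1][O:7][CH2:5][N:2]1C(F)(F)F` is an uncharged five-membered ring. C9 bears the methyl group, a double bond to N1 and the new bond to N2. N2 bears the trifluoromethyl group, and C5 carries its two hydrogens between O7 and N2.

B3LYP-D3(BJ)/def2-SVP, gas phase, for energies, geometries and harmonic frequencies alike; in this class two molecules meet at the saddle point, and both barriers count from the separated molecules. Zero-point energy is what a molecule's vibrations keep at absolute zero; a barrier takes in its change from starting point to saddle point. In electronic energy 5.0 kcal/mol, with zero-point energy 6.1 kcal/mol: this reaction's correction comes to +1.1 kcal/mol. Four in five of 57 counted reactions of the class show a correction from +0.5 kcal/mol to +1.4 kcal/mol, median +0.8 kcal/mol. A margin of 0.6 kcal/mol around the electronic barrier plus 0.8 kcal/mol took in at least four in five of these reactions: keep it for a further reaction. Here: 5.8 kcal/mol by the sum, 6.1 kcal/mol by the calculation: 0.3 kcal/mol apart, inside the margin.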